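Start with the bridgehead, class. In `CC[C@:6]12[N:8]=[N:5][C@H:7]([CH:1]=C1C)[N:4]=[N:3]2` the carbon C6 carries an ethyl group and is bonded to N3 and N8. Its ring neighbour carries a methyl group and is joined by a double bond to C1, which bears a hydrogen. The second bridgehead, C7, also bears a hydrogen and is bonded to N4 and N5. Two nitrogen pairs, N3 with N4 and N5 with N8, link the two bridgeheads.

What happens to this molecule? Two bonds break, C6-N8 and N5-C7, and N5 and N8 leave as dinitrogen. Written out for the ethyl member, the step is `CC[C@:6]12C(C)=[CH:1][C@H:7]([N:4]=[N:3]1)[N:5]=[N:8]2>>CC[c:6]1c(C)[cH:1][cH:7][n:4][n:3]1.[N:5]#[N:8]`. What stays behind is `CCc1nnccc1C`, a six-membered ring, beside `N#N`.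

What changes from member to member? Only the group on C6, the carbon at one end of the breaking bond C6-N8. The other three reactants are `COC(=O)C[C@:6]12[N:8]=[N:5][C@H:7]([CH:1]=[C:11]1C)[N:4]=[N:3]2`, with (methoxycarbonyl)methyl, `CCC[C@:6]12[N:8]=[N:5][C@H:7]([CH:1]=C1C)[N:4]=[N:3]2`, with propyl, and `C[C:11]1=[CH:1][C@H:7]2[N:5]=[N:8][C@:6]1(CO)[N:3]=[N:4]2`, with hydroxymethyl. In all four, a methylene carbon is the atom bonded to C6. You can sort them into two pairs. Ethyl and propyl are plain carbon chains. The (methoxycarbonyl)methyl group carries an ester group on that methylene carbon, and the hydroxymethyl group carries a hydroxyl group there.

What did a forecaster make of this, with the structures alone in hand? The forecaster expected that ethyl and propyl would behave almost alike, with propyl slightly below ethyl because of its longer chain. The forecaster reasoned that withdrawal by the ester-bearing group would weaken C6-N8 in the reactant, and it expected the lowest barrier of the four there. The forecaster thought that the hydroxyl group would reach the lone pair of N8 and pin the bridge in the reactant minimum. It reasoned that this contact would be lost as the bond to N8 broke, so the barrier from that minimum should be the highest of the four.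

How high are the barriers, then? Unless the sentence names something else, read every energy as electronic energy at ωB97M-V/def2-TZVP on geometries from B3LYP-D3(BJ)/def2-SVP in the gas phase and every barrier as measured from the reactant at its lowest located minimum. The blind forecast that the barriers would rise in the order the (methoxycarbonyl)methyl member, the propyl member, the ethyl member and the hydroxymethyl member stays open: the calculation does not settle it: in rising order of the barrier in electronic energy above the reactant at its lowest located minimum at ωB97M-V/def2-TZVP//B3LYP-D3(BJ)/def2-SVP in the gas phase: the (methoxycarbonyl)methyl member, 1.9 kcal/mol, and the ethyl member, 1.9 kcal/mol, and the propyl member, 1.9 kcal/mol, and the hydroxymethyl member, 2.5 kcal/mol, about the same. Across the four members the calculation gives a range of 0.6 kcal/mol between the lowest and the highest value of the barrier in electronic energy above the reactant at its lowest located minimum at ωB97M-V/def2-TZVP//B3LYP-D3(BJ)/def2-SVP in the gas phase in the series.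

What about the reaction energy? In rising order of the reaction energy in electronic energy between the separate, relaxed molecules of the two sides at ωB97M-V/def2-TZVP//B3LYP-D3(BJ)/def2-SVP in the gas phase: the (methoxycarbonyl)methyl member, -62.6 kcal/mol; the ethyl member, -61.2 kcal/mol, and the propyl member, -61.1 kcal/mol, and the hydroxymethyl member, -60.5 kcal/mol, about the same.

Now go to the saddle point itself. Charges are IAO charges and bond orders are Wiberg bond orders in the IAO basis, at B3LYP-D3(BJ)/def2-SVP. How long are the two breaking bonds there? The optimised structures have 1.69 Å for C6-N8 and 1.68 Å for N5-C7 at the transition state of the ethyl member, 1.69 Å for C6-N8 and 1.67 Å for N5-C7 at the transition state of the (methoxycarbonyl)methyl member, and 1.68 Å for C6-N8 and 1.68 Å for N5-C7 at the transition state of the propyl member. The hydroxymethyl member has 1.69 Å for C6-N8 and 1.69 Å for N5-C7 at the transition state of the hydroxymethyl member. C6-N8 and N5-C7 are about equally far along at the transition state of the ethyl member, and at the transition state of the (methoxycarbonyl)methyl member, C6-N8 and N5-C7 are about equally far along. Likewise, C6-N8 and N5-C7 are about equally far along at the transition state of the propyl member, and C6-N8 and N5-C7 are about equally far along at the transition state of the hydroxymethyl member.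

Which charges sit at the two ends of C6-N8? On C6 you find 0.13 e on C6 at the transition state of the ethyl member, 0.13 e on C6 at the transition state of the (methoxycarbonyl)methyl member, and 0.13 e on C6 at the transition state of the propyl member. On N8 the calculation has -0.06 e on N8 at the transition state of the ethyl member, -0.06 e on N8 at the transition state of the (methoxycarbonyl)methyl member, and -0.06 e on N8 at the transition state of the propyl member. The hydroxymethyl member carries 0.11 e on C6 at the transition state of the hydroxymethyl member and -0.08 e on N8.

Where on the path does the saddle point sit? The transition state is early in all four members.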